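Let us start at the reactant end of the path, with both molecules on the board exactly as drawn and every bond still in its place. Here is the step with its labels: `C[N:4]=[C:9]=[N:10]C(F)(F)F.C[C:3](=[O:2])[OH:6]>>C/[N:4]=[C:9](/[NH:10]C(F)(F)F)[O:2][C:3](C)=[O:6]`. As drawn, from left to right, this step is an addition of a carboxylic acid to a carbodiimide over a ring of six, giving the O-acylisourea.

Take the left-hand molecule. Carbon C9 stands between two nitrogens and has a double bond to each of them. N4 carries a methyl group, and N10 carries the trifluoromethyl group. Now the acid. Carbon C3 carries a methyl group, has a double bond to O2 and a single bond to O6, and O6 holds the hydrogen H6.

Next we lay the two sides against each other and mark what has to happen. Two bonds form, N10-H6 and C9-O2, and one breaks, O6-H6. H6 leaves O6 and lands on N10. O2, the other oxygen of the acid, attaches to C9. The drawn product also asks for changes around these atoms: C3-O6 rises to a double bond, O2-C3 drops to a single bond, and N10-C9 drops to a single bond. The two oxygens of the acid swap roles around C3.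

Three things are open, and we take them one at a time as we walk the path: the place of the transition state, the progress of the bond changes there, and the timing of the two bonds to H6. Two conventions go on the board first. The level is B3LYP-D3(BJ)/def2-SVP in the gas phase and the energies are given in electronic energy, unless something else is named; a barrier is counted from the complex of the two partners. The bond orders are of Wiberg's kind, in the IAO basis and the charges are IAO charges.

Where on the path does the transition state lie? The transition state lies at 55% of the stretch of the path in which the bonds change. There we look at the three bonds that the drawing marks, N10-H6, C9-O2 and O6-H6. 55% into the stretch of the path in which the bonds change, the electronic energy at B3LYP-D3(BJ)/def2-SVP in the gas phase stands at 16.3 kcal/mol above the complex of the two partners; N10-H6 is 1.30 Å long (bond order 0.41), C9-O2 is 1.86 Å long (0.39), O6-H6 is 1.17 Å long (0.45). For the step that joins O2 to C9 and moves H6 to N10, the calculation gives a barrier of 16.3 kcal/mol in electronic energy above the complex of the two partners at B3LYP-D3(BJ)/def2-SVP in the gas phase. Beside it, for the same motion of H6 and O2, we write a barrier of 18.4 kcal/mol in electronic energy above the complex of the two partners at ωB97M-V/def2-TZVP//B3LYP-D3(BJ)/def2-SVP in the gas phase.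

How far have the bond changes come at this saddle point? Judged by how far the bond changes have come at the transition state, 43% on average (under 40% early, over 60% late), the transition state is central; the per cent of the stretch says where it lies on the way, which is another measure. And H6 itself: do N10-H6 and O6-H6 change together or one after the other? Along the path N10-H6 and O6-H6 change together. Along the path the bonds change in one stage.

Then we turn to the former H6 on N10 and to O2 on C9. 96% into the stretch of the path in which the bonds change, the electronic energy at B3LYP-D3(BJ)/def2-SVP in the gas phase stands at 0.2 kcal/mol below the complex of the two partners; N10-H6 is 1.02 Å long (bond order 0.78), C9-O2 is 1.44 Å long (0.88), O6-H6 is 1.66 Å long (0.10). The point at 96% of that stretch is not the path's end: its energy stands 3.6 kcal/mol above the minimum at the product end of the path. The step carries a reaction energy of -3.8 kcal/mol in electronic energy between the minima at the two ends of the path at B3LYP-D3(BJ)/def2-SVP in the gas phase.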